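`[CH:7]#[N+:3][S-:4].COC(=O)[C:6]#[C:8]c1ccccc1`

C7-C6 and S4-C8 are the two bonds to be made, and no bond is broken outright, in this reaction: `[CH:7]#[N+:3][S-:4].COC(=O)[C:6]#[C:8]c1ccccc1>>COC(=O)[c:6]1[cH:7][n:3][s:4][c:8]1-c1ccccc1`. The triple bonds C7-N3 and C6-C8 stay as links between the same atoms, and each ends up as a ring bond of the product.

What does each partner bring? `[CH:7]#[N+:3][S-:4]` is a chain of three heavy atoms, C7, N3 and S4, with a hydrogen on C7, a formal plus charge on N3 and a formal minus charge on S4. Its two ends are C7 and S4. The other partner, `COC(=O)[C:6]#[C:8]c1ccccc1`, is an alkyne with two different ends: C6 carries the methyl ester group and C8 carries the phenyl ring.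

How do the ends pair up? The two ends of the chain meet the two alkyne carbons, and the drawn product tells which goes with which: C7 bonds to C6, the carbon with the ester group, and S4 bonds to C8, the carbon with the phenyl ring. In the product as drawn, then, the phenyl ring stands on the carbon bonded to sulfur, and the ester group stands on the carbon bonded to C7.

What comes out? `COC(=O)[c:6]1[cH:7][n:3][s:4][c:8]1-c1ccccc1` has a five-membered ring of C6, C7, N3, S4 and C8. The three atoms of the chain stay in their order within it, and the two alkyne carbons close it. Both formal charges are gone as drawn. The ester group and the phenyl ring lie outside the ring, on the neighbouring ring atoms C6 and C8.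

Both new bonds belong to the same step. How high is its barrier?

No structure was relaxed in a solvent: each number there rests on single points at the gas-phase geometries and is set against the gas phase; energies are electronic, at B3LYP-D3(BJ)/def2-SVP, the barrier counted from the complex of the two partners; 0.5 kcal/mol or less counts as about the same. For this step the calculation finds a barrier of 14.6 kcal/mol in the gas phase. For acetonitrile, the conductor-like model raises the barrier by 0.2 kcal/mol; SMD lowers it by 0.2 kcal/mol: both count as about the same as in the gas phase. For toluene, the conductor-like model raises the barrier by 0.1 kcal/mol; SMD raises it by 0.3 kcal/mol: both count as about the same as in the gas phase. In the conductor-like model the barrier comes out about the same in acetonitrile and in toluene: 0.1 kcal/mol apart.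

The charges are IAO charges. As drawn, the labelled atoms are the chain atoms C7, N3 and S4 and the alkyne carbons C6 and C8; the bonds that change at them are C7-C6 and S4-C8, which form, and C7-N3 and C6-C8, which pass from triple bonds to ring bonds. The labelled atoms bear about as much charge, whatever its sign, at the transition state as at the reactant end of the path. Of every 100 steps computed alike whose labelled atoms bear about as much charge, signs aside, at the transition state, acetonitrile in the conductor-like model lowers the barrier in 47, leaves it about the same in 35 and raises it in 18: this step is one of the 35 with about the same barrier; in SMD acetonitrile leaves this step's barrier about the same.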